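Start with what sits on the atoms that react. In diazomethane, `[CH2:2]=[N+:6]=[N-:4]`, the carbon C2 carries two hydrogens and no other group. C2 is double-bonded to N6, which has the formal positive charge, and N6 is double-bonded to the terminal N4, which has the formal negative charge. Methacrolein, `C[C:3](C=O)=[CH2:5]`, has its carbon-carbon double bond between C3 and C5. C5 is a methylene end with two hydrogens. C3 bears both substituents, a methyl group and an aldehyde group, and the aldehyde carbon is bonded directly to C3. The carbon-oxygen double bond of that group therefore stands next to the carbon-carbon double bond.

The whole change is `[CH2:2]=[N+:6]=[N-:4].C[C:3](C=O)=[CH2:5]>>C[C@@:3]1(C=O)[CH2:2][N:6]=[N:4][CH2:5]1`. Two bonds form in the same step. C2-C3 forms, joining the carbon of diazomethane to the substituted carbon of methacrolein, and N4-C5 forms, joining the terminal nitrogen to the methylene end. C2-N6 drops to a single bond, and C3-C5 drops to a single bond.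

The product, `C[C:3]1(C=O)[CH2:2][N:6]=[N:4][CH2:5]1`, is a five-membered ring. Going round it, the atoms run C3, C2, N6, N4, C5 and back to C3. The two nitrogens stand side by side in the ring, drawn with a double bond between them, and neither carries a formal charge any longer. C2 and C5 are now ring methylenes, each with its two hydrogens. C2 lies between C3 and N6, and C5 lies between C3 and N4. The methyl group and the aldehyde group both stay on C3, which is now a ring carbon with four carbon neighbours. The aldehyde group comes through unchanged as drawn, hanging off the ring beside the methyl group.

A card of this reaction's class is counted over 55 reactions that we have computed ourselves, each with a path that joins its two ends; each is, as drawn, a 1,3-dipolar cycloaddition of a diazo compound to an alkene; all of them are computed here along the path that bonds the substituted carbon of the alkene to the carbon end of the dipole, pair a diazo compound with a 1,1-disubstituted alkene, and vary in the group on the diazo carbon and in the second group on the carbon that bears a methyl group. At ωB97M-V/def2-TZVP//B3LYP-D3(BJ)/def2-SVP in the gas phase, all energies are electronic; a barrier counts from the separated molecules. The card's median barrier is 18.8 kcal/mol, and eight of ten of its barriers lie between 13.5 kcal/mol and 24.3 kcal/mol. With each member left out in turn, the median of the others misses its barrier by 3.3 kcal/mol on the mean and comes within two kcal/mol for 47% of them. This reaction's own estimate, made without it, is 19.0 kcal/mol. Computed for this reaction itself, the barrier is 15.2 kcal/mol. That lies inside the span of the card's middle eight tenths. The estimate missed by 3.8 kcal/mol, too high; that is about as large as the card's mean error of 3.3 kcal/mol. At the saddle point, C2-C3 measures 2.23 Å to 2.31 Å in eight of ten of the card's reactions, 2.27 Å by the card's estimate and 2.27 Å in the calculation; N4-C5 measures 2.04 Å to 2.27 Å in eight of ten of the card's reactions, 2.12 Å by the card's estimate and 2.15 Å in the calculation. The saddle point is early, judged by how far the bond changes have come.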